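`CC(C)[N+:1](=[CH2:4])[B-:5](F)(F)[CH2:8]/[CH:3]=[CH:2]/C>>CC(C)[N:1]([CH2:4][C@H:2](C)[CH:3]=[CH2:8])[B:5](F)F`

`C[N+:1](=[CH2:4])[B-:5](F)(F)[CH2:8]/[CH:3]=[CH:2]/C>>C[N:1]([CH2:4][C@@H:2](C)[CH:3]=[CH2:8])[B:5](F)F`

As drawn, from left to right, either reaction is a transfer of the allyl group from boron to the imine carbon within the adduct of an allylborane with an imine, over a ring of six, giving an aminoborane.

In the isopropyl member and the methyl member alike, the reactant is the adduct of an imine with an allylborane, and the frame around the reacting atoms is the same. N1 bears a positive formal charge and is joined by a double bond to the methylene carbon C4 and by a single bond to B5. B5 bears a negative formal charge and carries two fluorine atoms and the methylene carbon C8. From C8 the chain runs to C3, which is double-bonded to C2, and C2 carries a methyl group of its own. In both reactions the C2-C4 bond forms and the C8-B5 bond breaks. C2-C3 drops to a single bond, C3-C8 rises to a double bond, and N1-C4 drops to a single bond. The one group that changes stands on N1: an isopropyl group in the isopropyl member, a methyl group in the methyl member. N1 is bonded directly to C4 and to B5, the atoms at which a bond forms and a bond breaks. Each product is an uncharged aminoborane in which B5, still bonded to N1, carries its two fluorine atoms, and C2 is a stereocentre bearing a methyl group, a hydrogen, C4 and a vinyl group made of C3 and C8.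

A barrier means, for both members, the height above the reactant at its lowest located minimum; the level and the medium stay the same throughout: B3LYP-D3(BJ)/def2-SVP, in the gas phase; at 1.0 kcal/mol or less a gap counts as too close to call; no structure is optimised anew for the other kind of energy: geometries and harmonic frequencies are those of B3LYP-D3(BJ)/def2-SVP; a free energy here means 298.15 K and an ideal gas at 1 atm for every molecule.

For the isopropyl member the barrier in electronic energy is 7.5 kcal/mol, for the methyl member it is 5.6 kcal/mol: the methyl member has the lower barrier, by 1.9 kcal/mol.

In free energy, the isopropyl member has a barrier of 9.1 kcal/mol and the methyl member one of 7.3 kcal/mol; the gap is 1.8 kcal/mol, and the lower barrier is the methyl member's.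

Between electronic energy and free energy the two barriers move by +1.6 kcal/mol (the isopropyl member) and +1.7 kcal/mol (the methyl member); the methyl member's barrier less the isopropyl member's makes a gap of -1.9 kcal/mol before the change and of -1.8 kcal/mol after, a move of 0.1 kcal/mol.

For the 101 pairs counted in this class, which 97 reactions make up, the same change of the kind of energy moves a barrier by 1.6 kcal/mol in the median and a pair's gap by 0.3 kcal/mol, sizes without sign; eight of ten gaps move by 0.7 kcal/mol or less; the order that is called in electronic energy, in 71 pairs, stands in free energy in 64, is turned round in none and is too close to call in 7; the count takes in this pair too.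

With a further pair of the class in view, the gap in electronic energy carries over to free energy as it is, within 0.7 kcal/mol in eight cases of ten; a single barrier is another matter: its median move, 1.6 kcal/mol, is at least twice the gap's, 0.3 kcal/mol; none of these numbers says how accurate the harmonic treatment is.

Here the gap moves by 0.1 kcal/mol, which is within the allowance of 0.7 kcal/mol; the order of the two holds, with the methyl member the lower in electronic energy as in free energy.

How often such an estimate holds was counted on some computed cases of the class; for further cases it may hold less often.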